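Exam question: name the bonds that change in `C[C:6](=O)[O:9][N-:1][C:7](=[O:4])[C:3](C)(C)c1ccncc1>>C[C:6](=O)[O-:9].C[C:3](C)(c1ccncc1)[N:1]=[C:7]=[O:4]`, locate the transition state on the path, and give the sequence of the bond changes.

One bond has to be made, C3-N1, and two have to be broken, C3-C7 and N1-O9. The step drawn here, read from left to right, is a Lossen rearrangement of an O-acyl hydroxamate anion to an isocyanate and a carboxylate ion.

In the reactant `C[C:6](=O)[O:9][N-:1][C:7](=[O:4])[C:3](C)(C)c1ccncc1`, N1 carries the negative charge and stands between two neighbours: on one side C7, the carbonyl carbon that holds O4, and on the other side O9, which is bonded to C6 of an acetyl group. C3 bears two methyl groups and a pyridine ring, and its fourth bond goes to C7. The drawn products show where each of these atoms ends up. O9 leaves with C6 in the carboxylate ion `CC(=O)[O-]`. The other product is the isocyanate `C[C:3](C)([N:1]=[C:7]=[O:4])c1ccncc1`, in which C3 is bonded to N1, still with its two methyl groups and the ring. C7-N1 rises to a double bond, and C7 stands between N1 and O4 with a double bond to each. All of this is drawn on one arrow, and the drawing is silent on the timing.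

The setting, unless another is named: electronic energy, B3LYP-D3(BJ)/ma-def2-SVP (with p functions on hydrogen), a conductor-like polarizable continuum model of water, with a barrier measured from the minimum at the reactant end of the path; the geometries were optimised in that medium too. The bond orders are of Wiberg's kind, in the IAO basis and the charges are IAO charges.

With that, the path can be followed from the reactant end. Where does the transition state lie? 37% of the stretch of the path in which the bonds change lies before the transition state. The three bonds around C3 and N1 are the ones to watch: at 37% of the stretch of the path in which the bonds change, the electronic energy at B3LYP-D3(BJ)/ma-def2-SVP (with p functions on hydrogen) in a conductor-like polarizable continuum model of water is 25.8 kcal/mol above the minimum at the reactant end of the path, with C3-N1 at 2.21 Å (bond order 0.23), C3-C7 at 1.86 Å (0.47), N1-O9 at 2.09 Å (0.29). The climb comes out as a barrier of 25.8 kcal/mol in electronic energy above the minimum at the reactant end of the path at B3LYP-D3(BJ)/ma-def2-SVP (with p functions on hydrogen) in a conductor-like polarizable continuum model of water. Beside it stands a barrier of 31.4 kcal/mol in electronic energy above the minimum at the reactant end of the path at ωB97M-V/def2-TZVP//B3LYP-D3(BJ)/ma-def2-SVP (with p functions on hydrogen) in a conductor-like polarizable continuum model of water.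

How far have the three bonds come at this saddle point? The three forming and breaking bonds have made 47% of their change in bond order at the transition state, on average: by that measure (under 40% early, over 60% late) it is central; where it lies on the way, in per cent of the stretch, is another measure. How does N1-O9 stand against the other two there? N1-O9 is further along than C3-C7 at the transition state, and at the transition state, C3-N1 is less advanced than N1-O9.

Do the bonds change together or one after the other? Along the path N1-O9 changes before C3-N1, and along the path C3-N1 lags behind C3-C7. At what point of the stretch has each bond made half of its change? N1-O9 has made half of its change by 29% of the stretch of the path in which the bonds change, C3-C7 has made half of its change by 38% of that stretch, and C3-N1 has made half of its change by 61% of that stretch. The path runs in one stage.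

Now look at C3-N1 once more, the new bond at N1: at 100% of the stretch of the path in which the bonds change, the electronic energy at B3LYP-D3(BJ)/ma-def2-SVP (with p functions on hydrogen) in a conductor-like polarizable continuum model of water is 17.3 kcal/mol below the minimum at the reactant end of the path, with C3-N1 at 1.54 Å (bond order 0.84), C3-C7 at 2.20 Å (0.05), N1-O9 at 2.78 Å (0.01). From the point at 100% of that stretch the energy has 18.6 kcal/mol yet to fall to the minimum at the product end of the path. The calculation finds a reaction energy that comes to -35.9 kcal/mol in electronic energy between the minima at the two ends of the path at B3LYP-D3(BJ)/ma-def2-SVP (with p functions on hydrogen) in a conductor-like polarizable continuum model of water.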